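On seeing `[H]/[N:7]=[N:6]\C[CH:4]=[C:1](O)[OH:9]` and `[NH2:7][N:6]1C[CH:4]1[C:1](=[O:9])O`, the forecaster thought of an internal addition of the diazene unit to the carbon-carbon double bond of the enediol. The drawn structures fix the bookkeeping. C4-N6 forms, and with the methylene carbon between these two atoms a three-membered ring results. N7-H9 forms, while O9-H9 breaks. C1-O9 rises to a double bond, C1-C4 drops to a single bond, and N6-N7 drops to a single bond. The reacting atoms C1, O9, H9, N7, N6 and C4 make up a ring of six atoms at the saddle point.

The forecaster judged that this six-membered arrangement should be a comfortable frame for handing the proton from oxygen to nitrogen. It reasoned that closing the small ring would be the costly part, since the angle at the methylene carbon between C4 and N6 would have to be pinched before the new bond is made. The forecaster argued that two pi systems and a proton would have to reorganise at once, so the barrier should stay considerable without being prohibitive. The forecaster pictured the small ring as partly made with the proton roughly equidistant from oxygen and nitrogen, so it expected a central transition state. The forming carbon-nitrogen bond was expected to be noticeably stretched against a finished one, and the new bond from nitrogen to hydrogen was expected to be stretched as well.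

The geometry comes next. The calculation gives lengths of 1.43 Å for N7-H9 and 2.05 Å for C4-N6 and 1.16 Å for O9-H9 at the transition state. How much bonding these distances carry needs a definition: the bond orders are of Wiberg's kind, in the IAO basis and the charges are IAO charges, at B3LYP-D3(BJ)/def2-SVP on the data set's geometries. At the saddle point the calculation finds an N7-H9 bond order of 0.36 at the transition state, a C4-N6 bond order of 0.31 and an O9-H9 bond order of 0.51. On how far each has come: N7-H9 has made 40% of its change in bond order, and O9-H9 has made 40% of its change in bond order. For the two bonds to the proton, O9-H9 and N7-H9 are about equally far along at the transition state. For the ring-closing bond, C4-N6 has made 31% of its change in bond order at the transition state. Over the set, the three forming and breaking bonds have made 37% of their change in bond order on average, and the calculation assigns a synchronicity of 0.92 at the transition state. The three bonds of the pi framework show a C1-O9 bond order of 1.31 at the transition state, a C1-C4 bond order of 1.35 and an N6-N7 bond order of 1.59. The charges come out as 0.30 e on H9, -0.45 e on O9 and -0.34 e on N7.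

The question of height remains, and it needs a convention: barriers are counted from the reactant as the data set optimised it on its own; unless something else is named they are given in electronic energy, in the gas phase, at B3LYP-D3/TZVP. The energies are the RGD1 data set's own, at B3LYP-D3/TZVP; the set assigned the saddle point to this reaction with a trained classifier and reports no path followed from it at a DFT level; bond orders and charges are ours, at B3LYP-D3(BJ)/def2-SVP on the data set's geometries. The calculation gives a 44.8 kcal/mol barrier in electronic energy at B3LYP-D3/TZVP in the gas phase (above the reactant as the data set optimised it on its own). Between the two sides it gives a reaction energy of -9.7 kcal/mol in electronic energy at B3LYP-D3/TZVP in the gas phase (between the molecules of the two sides, each as the data set optimised it on its own). For the back reaction it gives a reverse barrier of 54.5 kcal/mol in electronic energy at B3LYP-D3/TZVP in the gas phase (above the product as the data set optimised it on its own).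

The verdicts are taken item by item. On the height: the blind forecast of 34.0 kcal/mol for the barrier in electronic energy at B3LYP-D3/TZVP in the gas phase (above the reactant as the data set optimised it on its own) came out 10.8 kcal/mol too low. On the character of the saddle point: the blind forecast that the transition state would be central does not hold: the transition state is early. On the bond that receives the proton: the blind forecast of 1.35 Å for N7-H9 at the transition state came out 0.08 Å too short, which counts as a hit. On the bond that closes the three-membered ring: the forecast of 2.05 Å for C4-N6 came out exactly right, which counts as a hit.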